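The phenyl member is drawn as `c1ccc([C:9]#[N+:7][CH2-:8])cc1.C[C:2]#[C:1]c1ccoc1>>C[C:2]1=[C:1](c2ccoc2)[C:9](c2ccccc2)=[N:7][CH2:8]1`, and the 4-fluorophenyl member as `Fc1ccc([C:9]#[N+:7][CH2-:8])cc1.C[C:2]#[C:1]c1ccoc1>>C[C:2]1=[C:1](c2ccoc2)[C:9](c2ccc(F)cc2)=[N:7][CH2:8]1`. The two reactions shown share their class: either one, taken from left to right as drawn, is a 1,3-dipolar cycloaddition of a nitrile ylide to an alkyne.

The single change between the two structures is on the aryl ring: the 4-fluorophenyl member has a fluorine atom where the phenyl member has a hydrogen atom. On each left-hand side stand two molecules. One is a nitrile ylide, a chain of C9, N7 and C8 with a formal positive charge on N7 and a formal negative charge on the methylene carbon C8. The other is an alkyne, whose triple-bonded carbons are C1, carrying a furan ring, and C2, carrying a methyl group. On each right-hand side stands one molecule, a five-membered ring of C1, C2, C8, N7 and C9 with no formal charges. This ring has two bonds that the left-hand side lacks: C9-C1 forms, and C8-C2 forms. C1-C2 is a triple bond on the left and a double bond on the right, and the carbon-nitrogen triple bond at C9 is likewise a double bond on the right. No pair of atoms bonded on the left is unbonded on the right. The changed group is the aryl group on C9, an atom whose bonds change, and it stands there on both sides. The fluorine atom of the 4-fluorophenyl member sits further off, on the ring carbon opposite the one joined to C9.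

Either member's reaction energy is a difference between the separate, relaxed molecules of the two sides: right-hand side less left-hand side; a difference of 1.0 kcal/mol or less is too close to call; above that, the lower reaction energy is the more negative or less positive one; the four reaction energies are computed at B3LYP-D3(BJ)/def2-SVP for the gas phase; the structures of reactants and products were optimised once, at B3LYP-D3(BJ)/def2-SVP, and their harmonic frequencies come from that level too; each free energy is that of ideal gases at 1 atm and 298.15 K; where two molecules become one, the free motion of two is traded for vibration in one, and the entropy so lost puts the reaction energy in free energy above the electronic one. The reaction energies in electronic energy are -89.2 kcal/mol (the phenyl member) and -89.2 kcal/mol (the 4-fluorophenyl member), one and the same value to the tenth: no lower member is named. In free energy the phenyl member shows a reaction energy of -68.8 kcal/mol, the 4-fluorophenyl member one of -67.7 kcal/mol; the difference comes to 1.1 kcal/mol, and the lower value belongs to the phenyl member. Run the 4-fluorophenyl member's reaction forwards and the phenyl member's backwards, on paper: the energy of that exchange is the 4-fluorophenyl member's reaction energy less the phenyl member's. The phenyl member's reaction energy shifts by +20.4 kcal/mol between electronic energy and free energy; the 4-fluorophenyl member's shifts by +21.5 kcal/mol; the difference reads 0.0 kcal/mol in electronic energy and +1.1 kcal/mol in free energy and so changes by 1.1 kcal/mol. For this class the count runs over 175 pairs, which draw on 187 reactions: 0.4 kcal/mol is the median size of a difference's change, 19.3 kcal/mol that of a reaction energy's shift; in eight pairs out of ten the change is 0.8 kcal/mol or less; ranking is possible in electronic energy for 99 pairs: in free energy the ranking comes out the same in 82, opposite in none, too close to call in 17; this pair was itself counted. If the pair is a new one of this class, the difference in free energy can be put equal to the one in electronic energy, a rule that is off by 0.8 kcal/mol or less eight times out of ten; in 82 of the 99 ranked pairs the lower member stays the same; one reaction energy alone shifts by 19.3 kcal/mol in the median, at least double the 0.4 kcal/mol of a difference; what is measured is the change of the kind of energy, not the error of the harmonic treatment. This pair: a change of 1.1 kcal/mol in the difference, outside the 0.8 kcal/mol that covers eight pairs in ten; no ranking can be given in electronic energy; in free energy the phenyl member is the lower.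

How often such an estimate holds was counted on some computed cases of the class; for further cases it may hold less often.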